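Which groups sit on the reacting atoms of `O=[C:9]=[CH:7]Br.FC(F)[CH:3]=[O:5]>>O=[C:9]1[C@H:7](Br)[C@@H:3](C(F)F)[O:5]1`? In the ketene `O=[C:9]=[CH:7]Br`, C9 is the central carbon: it carries two double bonds, one to an unlabelled oxygen and one to C7. C7 is the end carbon of that chain, and it bears a bromine atom and a hydrogen. In the aldehyde `[O:5]=[CH:3]C(F)F`, C3 is the carbonyl carbon, double-bonded to O5. C3 bears a hydrogen and a difluoromethyl group, whose carbon carries two fluorine atoms and a hydrogen. The bromine stands directly on C7; the two fluorine atoms stand one carbon away from C3.

Which atoms end up joined? The product `O=[C:9]1[O:5][C@H:3](C(F)F)[C@H:7]1Br` shows a connection between C7 and C3 and another between C9 and O5. C7-C3 forms, and C9-O5 forms. Each reactant also gives up a double bond: C7-C9 drops to a single bond, and C3-O5 drops to a single bond. The bond from C9 to the unlabelled oxygen stays double. Nothing leaves: every atom of both reactants is found in the product.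

What ring does this make? The product contains a four-membered ring of three carbons and one oxygen. Walking round it from the carbonyl carbon, one meets C9, C7, C3 and O5, and then C9 again. The unlabelled oxygen stays outside the ring on C9, and with O5 beside it the ring is a lactone. The bromine sits on C7 and the difluoromethyl group on C3, on neighbouring ring carbons. Both of these carbons carry four different groups in the product, and its drawing fixes the configuration at each.

How high is the barrier to these changes?

Energies are electronic, at B3LYP-D3(BJ)/def2-SVP; the barrier is counted from the complex of the two partners; each number in a solvent rests on single points at the gas-phase geometries and is set against the gas phase; 0.5 kcal/mol or less counts as about the same. This step has, in the calculation, a barrier of 18.4 kcal/mol in the gas phase.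

For acetonitrile, the conductor-like model raises the barrier by 0.3 kcal/mol; SMD lowers it by 0.1 kcal/mol: both count as about the same as in the gas phase. For toluene, the conductor-like model raises the barrier by 0.1 kcal/mol; SMD leaves it unchanged to the tenth of a kcal/mol: both count as about the same as in the gas phase. Between the two solvents in the conductor-like model the barrier differs by 0.2 kcal/mol, which counts as about the same.

Charges are IAO charges. The labelled atoms, as drawn, are C3 and O5 of the aldehyde carbonyl group and C7 and C9 of the ketene; C7-C3 and C9-O5 form, and C7-C9 and C3-O5 each drop to a single bond. At the transition state the labelled atoms bear about as much charge, signs aside, as at the reactant end of the path. Of every 100 steps computed alike whose labelled atoms bear about as much charge, signs aside, at the transition state, acetonitrile in the conductor-like model lowers the barrier in 51, leaves it about the same in 33 and raises it in 16: this step is one of the 33 with about the same barrier; in SMD acetonitrile leaves this step's barrier about the same.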